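A forecaster could see only the structures, the bonds that change, the level, the medium and what was asked; it could see no number from the calculation. The reaction as drawn is `O=c1o[cH:6][cH:2][cH:4][c:3]1C(F)(F)F.c1ccc([C:8]#[CH:1])nc1>>O=C1O[C@@H:6]2[CH:2]=[CH:4][C@@:3]1(C(F)(F)F)[C:8](c1ccccn1)=[CH:1]2`. As drawn, from left to right, this step is a Diels-Alder reaction of a 2-pyrone with an alkyne. Partner A is `O=c1o[cH:6][cH:2][cH:4][c:3]1C(F)(F)F`, which bears C2, C3, C4 and C6, and partner B is `[CH:1]#[C:8]c1ccccn1`, which bears C1 and C8.

The ring of partner A has six atoms: the carbonyl carbon, the ring oxygen and four further carbons. C6 stands next to the ring oxygen and carries hydrogen. C3 stands next to the carbonyl carbon and carries the trifluoromethyl group, and C2 and C4 link these two ends. In partner B, C1 is the alkyne end that carries hydrogen, and C8 carries the pyridyl group. Two bonds form, C3-C8 and C6-C1, and none breaks. In the product, C4-C2 is drawn double, C2-C6 and C3-C4 are drawn single, and C8-C1 is drawn double. The carbonyl carbon and the ring oxygen stay bonded to each other and now form a bridge between C3 and C6.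

The forecaster reasoned that C6-C1 would meet the least resistance, since C6 and C1 both carried hydrogen. It reasoned that the polarisation of the two partners would match best at this pairing. The forecaster thought that C3-C8 would lag, since C3 bore the trifluoromethyl group and C8 bore the pyridyl group. The forecaster concluded that C6-C1 would be noticeably shorter than C3-C8 at the transition state. The forecaster expected an orbital match short of strongly favourable, since the trifluoromethyl and carbonyl groups would draw electron density from the diene and the pyridyl alkyne would be electron-poor. It expected an alkyne with a ring diene of this type to need a barrier above that of butadiene with ethylene. The forecaster expected a central transition state despite the unequal bonds.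

The geometry of the saddle point comes next. The optimised structure has C3-C8 measuring 2.90 Å at the transition state. The forecast of 2.45 Å for C3-C8 is 0.45 Å shorter than the calculated value. The same structure has C6-C1 measuring 1.86 Å. The forecast of 2.15 Å for C6-C1 is 0.29 Å longer than the calculated value. The path ends with C3-C8 measuring 1.55 Å at the product end of the path and C6-C1 measuring 1.51 Å.

How much of each new bond exists at the saddle point is a question of bond orders, and bond orders are Wiberg bond orders in the IAO basis, at B3LYP-D3(BJ)/def2-SVP. The two new bonds show a C3-C8 bond order of 0.14 at the transition state and a C6-C1 bond order of 0.54. Around the ring the calculation has a C4-C2 bond order of 1.44, a C3-C4 bond order of 1.43 and a C2-C6 bond order of 1.25. The alkyne carbons show a C8-C1 bond order of 2.33. C3-C8 has covered 15% of the way to its product bond order, and C6-C1 has covered 54% of the way to its product bond order. On average the two forming bonds stand at 35% of their change in bond order. The blind forecast that the transition state would be central does not hold: the saddle point is early.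

The frontier orbitals of the two molecules come next. Partner A has the HOMO of partner A at -7.3 eV at B3LYP-D3(BJ)/def2-SVP and the LUMO of partner A at -2.5 eV at B3LYP-D3(BJ)/def2-SVP. Partner B has the HOMO of partner B at -6.9 eV at B3LYP-D3(BJ)/def2-SVP and the LUMO of partner B at -1.5 eV at B3LYP-D3(BJ)/def2-SVP. The gap from the HOMO of partner A to the LUMO of partner B at B3LYP-D3(BJ)/def2-SVP, 5.8 eV, is larger than the gap from the HOMO of partner B to the LUMO of partner A at B3LYP-D3(BJ)/def2-SVP, 4.4 eV.

The energies remain, and for them unless something else is named, an energy here is an electronic energy with zero-point energy at ωB97M-V/def2-TZVP on geometries from B3LYP-D3(BJ)/def2-SVP in the gas phase, and a barrier is counted from the separated molecules. Take the saddle point apart into its two distorted partners: the 20.9 kcal/mol of electronic energy to distort partner A, the 12.0 kcal/mol of electronic energy to distort partner B and the electronic interaction energy of -18.7 kcal/mol between them add up to the barrier of 14.2 kcal/mol in electronic energy above the separated molecules at B3LYP-D3(BJ)/def2-SVP in the gas phase. Between the two ends of the path the calculation places a reaction energy in electronic energy with zero-point energy between the separate, relaxed molecules of the two sides at ωB97M-V/def2-TZVP//B3LYP-D3(BJ)/def2-SVP in the gas phase that comes to -34.0 kcal/mol. The climb to the saddle point comes out as a barrier of 23.2 kcal/mol in electronic energy with zero-point energy above the separated molecules at ωB97M-V/def2-TZVP//B3LYP-D3(BJ)/def2-SVP in the gas phase. The blind forecast of 27.0 kcal/mol for the barrier in electronic energy with zero-point energy above the separated molecules at ωB97M-V/def2-TZVP//B3LYP-D3(BJ)/def2-SVP in the gas phase lies 3.8 kcal/mol over the calculated value.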